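`C1CC1[C@H:2]([O:5][CH:7]=[CH2:9])[CH:1]=[CH2:6]>>C1CC1/[CH:2]=[CH:1]/[CH2:6][CH2:9][CH:7]=[O:5]`

`C[Si](C)(C)O[C@@H:2]([O:5][CH:7]=[CH2:9])[CH:1]=[CH2:6]>>C[Si](C)(C)O/[CH:2]=[CH:1]/[CH2:6][CH2:9][CH:7]=[O:5]`

Taken from left to right as drawn, the one reaction is a Claisen-type [3,3]-sigmatropic rearrangement of an allyl vinyl or allyl aryl ether, sulfide or amine and so is the other.

The cyclopropyl member and the trimethylsiloxy member have the same six reacting atoms, and on each left-hand side these form one open chain: C6 and C1 make up a vinyl group, C1 is attached to C2, C2 to the ether oxygen O5, O5 to C7, and C7 and C9 make up a second vinyl group. On each right-hand side the same atoms form a chain with a different sequence: C2 and C1 are the carbons of an alkene, C6 and C9 are methylene carbons, and C7 and O5 belong to an aldehyde group. C9-C6 forms, joining the two vinyl ends, and O5-C2 breaks. C2-C1 and C7-O5 each rise to a double bond, while C1-C6 and C9-C7 each drop to a single bond. The one changed group stands on C2, an atom whose bonds change, on both sides of each reaction. In the cyclopropyl member it is a three-membered carbon ring, attached through one ring carbon. In the trimethylsiloxy member it is an oxygen bearing a silicon atom with three methyl groups, so that C2 carries two oxygens on the left-hand side and one on the right-hand side.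

Lower means more negative or less positive, and a lower member is named only where the two differ by more than 1.0 kcal/mol; right-hand side less left-hand side, taken between the reactant and the product, each at its lowest located minimum: that is either member's reaction energy; what is compared throughout is the reaction energy at B3LYP-D3(BJ)/def2-SVP in the gas phase; the structures of reactants and products were optimised once, at B3LYP-D3(BJ)/def2-SVP, and their harmonic frequencies come from that level too; free energy is meant at 298.15 K, with each molecule as an ideal gas at 1 atm.

The cyclopropyl member's reaction energy in electronic energy amounts to -18.0 kcal/mol, the trimethylsiloxy member's to -15.9 kcal/mol, so that the cyclopropyl member lies 2.1 kcal/mol lower.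

The reaction energies in free energy are -18.7 kcal/mol (the cyclopropyl member) and -17.5 kcal/mol (the trimethylsiloxy member); the difference comes to 1.2 kcal/mol, and the lower value belongs to the cyclopropyl member.

The trimethylsiloxy member's reaction energy less the cyclopropyl member's equals the energy of an exchange on paper, in which the trimethylsiloxy member's reaction runs forwards and the cyclopropyl member's backwards.

On going from electronic energy to free energy the reaction energy of the cyclopropyl member shifts by -0.7 kcal/mol, the one of the trimethylsiloxy member by -1.6 kcal/mol; the difference was +2.1 kcal/mol and becomes +1.2 kcal/mol: a change of 0.9 kcal/mol.

The count for this class covers 1,477 pairs built from 1,515 reactions: signs aside, the median is 0.7 kcal/mol for a reaction energy's shift and 0.6 kcal/mol for a difference's change, and 1.2 kcal/mol bounds the change in eight pairs out of ten; a lower member can be named in electronic energy in 1,083 pairs: in free energy the same member is lower in 939, the other in none, and the call is too close in 144; that count includes this pair.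

For one more pair from the class, the difference in free energy can be put equal to the one in electronic energy, a rule that is off by 1.2 kcal/mol or less eight times out of ten; in 939 of the 1,083 ranked pairs the lower member stays the same; one reaction energy alone shifts by 0.7 kcal/mol in the median, more than the 0.6 kcal/mol of a difference but short of double; the counts compare one setting with the other and give no verdict on the harmonic treatment.

For this pair the rule is off by 0.9 kcal/mol, a miss within the 1.2 kcal/mol that covers eight pairs in ten; in electronic energy as in free energy, the lower reaction energy belongs to the cyclopropyl member.

How often such an estimate holds was counted on some computed cases of the class; for further cases it may hold less often.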